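`C=[C:7]([C:6](C)=[O:1])[C:3](C)=O`

In both members a terminal methylene group is double-bonded to C7, and C7 carries two carbonyl carbons, C6 and C3. C6 bears a methyl group and the carbonyl oxygen O1. C3 bears its own carbonyl oxygen and one further group, and this group alone is changed: it is methyl in `C=C(C(C)=O)C(C)=O` and hydroxy in `C=C(C(C)=O)C(=O)O`. The varied group stands directly on a reacting atom. In the step, written for the methyl member as `C=[C:7]([C:6](C)=[O:1])[C:3](C)=O>>C=[C:7]=[C:6](C)[O:1][C:3](C)=O`, the C3-O1 bond forms and the C3-C7 bond breaks, and C3 passes from carbon to oxygen. C6-C7 rises to a double bond, and C6-O1 drops to a single bond. The products are `C=[C:7]=[C:6](C)[O:1][C:3](C)=O` and `C=[C:7]=[C:6](C)[O:1][C:3](=O)O`, each with two double bonds meeting at C7. At the transition state the reacting atoms form a ring of four atoms in both members. What does the exchange of groups on C3 do to the barrier? How far has each bond at C3 come at the saddle point, and what charge sits on the atoms of the ring? On the energies, what follows is electronic energy at ωB97M-V/def2-TZVP on geometries from B3LYP-D3(BJ)/def2-SVP in the gas phase wherever nothing else is named, with each barrier counted from the minimum at the reactant end of the path. According to the calculation, from the methyl member to the hydroxy member the barrier in electronic energy above the minimum at the reactant end of the path at ωB97M-V/def2-TZVP//B3LYP-D3(BJ)/def2-SVP in the gas phase goes up by 11.5 kcal/mol, from 57.3 kcal/mol to 68.8 kcal/mol. The ends of the two paths come next: the reaction energy in electronic energy between the minima at the two ends of the path at ωB97M-V/def2-TZVP//B3LYP-D3(BJ)/def2-SVP in the gas phase for the methyl member, 21.4 kcal/mol, is lower than that for the hydroxy member, 22.8 kcal/mol. For the look at the saddle points, by bond order is meant the Wiberg bond order in the IAO basis, by charge the IAO charge, at B3LYP-D3(BJ)/def2-SVP. The varied group stands on C3. The bond to ask about is C3-O1, the new bond to that atom: the share of its change in bond order that C3-O1 has made at the transition state of the hydroxy member, 61%, is larger than that at the transition state of the methyl member, 54%. For the other bond at C3 and for the carbon it leaves, the computed values say that the two members are about the same in the share of its change in bond order that C3-C7 has made and the charge on C7, all at the transition state. The migrating carbon itself comes next: the charge on C3 at the transition state of the methyl member, 0.47 e, is more negative than that at the transition state of the hydroxy member, 0.61 e. The oxygen that receives it remains, and here the charge on O1 at the transition state of the methyl member, -0.36 e, is more negative than that at the transition state of the hydroxy member, -0.31 e. Does the charge on O1 at the transition state go along with the barrier in this pair? In this pair the lower barrier in electronic energy above the minimum at the reactant end of the path at ωB97M-V/def2-TZVP//B3LYP-D3(BJ)/def2-SVP in the gas phase goes with the more negative charge on O1 at the transition state.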